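The exam asks for the course of one reaction step from the reactant end of its path to the product end: which bonds change, where the transition state lies and how high the barrier stands. The step as drawn is `CC(=O)[CH:1]=[N+:4]=[N-:7].CCC/[CH:6]=[CH:5]/C>>CCC[C@@H:6]1[C@@H:1](C(C)=O)[N:4]=[N:7][C@H:5]1C`.

The answer starts at the reactant end, with the structures as drawn. In the diazo compound, C1 carries one hydrogen and the carbonyl group, and a double bond joins C1 to N4. A second double bond joins N4 to N7; N4 bears the formal positive charge and N7 the formal negative charge. The three atoms C1, N4 and N7 form a chain with N7 at its open end. In the alkene, a double bond joins C6 to C5; C6 carries the propyl chain and one hydrogen, C5 the methyl group and one hydrogen. At this end of the path C1 and C6 share no bond, and N7 and C5 share none.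

The product shows what has to happen. The new bonds are C1-C6 and N7-C5, so two bonds form, one at each end of the chain. The drawn product has a ring of five atoms. C1-N4 drops to a single bond, and C6-C5 drops to a single bond. The carbonyl group stays on C1, the propyl chain on C6 and the methyl group on C5. The product carries no formal charges. As drawn, from left to right, this step is a 1,3-dipolar cycloaddition of a diazo compound to an alkene.

Here the level is B3LYP-D3(BJ)/def2-SVP in the gas phase, energies are told in electronic energy and a barrier is measured from the complex of the two partners, save where something else is named. By bond order is meant the Wiberg bond order in the IAO basis, by charge the IAO charge. Along the path the bonds change in one stage.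

The atoms to look at are C1 and C6 at one end of the chain, N7 and C5 at the other. In the calculation, 5% of the way along the stretch of the path in which the bonds change, the electronic energy at B3LYP-D3(BJ)/def2-SVP in the gas phase lies 13.2 kcal/mol above the complex of the two partners; C1-C6 measures 2.60 Å (bond order 0.06), N7-C5 measures 2.53 Å (0.06).

Where does the transition state lie? The transition state is reached at 40% of the stretch of the path in which the bonds change. How high does it stand? The calculation finds a barrier that comes to 22.3 kcal/mol above the complex of the two partners, in electronic energy at B3LYP-D3(BJ)/def2-SVP in the gas phase. Beside it stands a barrier that comes to 25.0 kcal/mol above the complex of the two partners, in electronic energy at ωB97M-V/def2-TZVP//B3LYP-D3(BJ)/def2-SVP in the gas phase. How far have the bond changes come there? Judged by how far the bond changes have come at the transition state, 35% on average (under 40% early, over 60% late), the transition state is early; the per cent of the stretch says where it lies on the way, which is another measure.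

Then the atoms to read are again C1 and C6, N7 and C5. On the computed path, 50% of the way along the stretch of the path in which the bonds change, the electronic energy at B3LYP-D3(BJ)/def2-SVP in the gas phase lies 20.8 kcal/mol above the complex of the two partners; C1-C6 measures 2.12 Å (bond order 0.50), N7-C5 measures 2.09 Å (0.48). From the point at 50% of that stretch the energy has 42.0 kcal/mol yet to fall to the minimum at the product end of the path. The calculation assigns the step a -21.2 kcal/mol reaction energy between the minima at the two ends of the path, in electronic energy at B3LYP-D3(BJ)/def2-SVP in the gas phase. This step's reaction energy is better taken from ωB97M-V/def2-TZVP, which on the same geometries gives -28.7 kcal/mol.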